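How high is the barrier of this step, and how much does that number depend on the calculation behind it?

Let us begin with the drawing: `[CH:4]#[N+:1][CH2-:3].C[Si](C)(C)CC[C:2]#[CH:5]>>C[Si](C)(C)CC[C:2]1=[CH:5][CH2:3][N:1]=[CH:4]1`. As drawn, from left to right, this step is a 1,3-dipolar cycloaddition of a nitrile ylide to an alkyne. The nitrile ylide is a chain of three heavy atoms. C4 carries one hydrogen and is joined by a triple bond to N1, which bears a formal positive charge. N1 is also joined to C3, a methylene end with a formal negative charge. The alkyne is terminal: C5 carries one hydrogen, and C2 carries a chain of two methylene groups, with a trimethylsilyl group on the second of them. Two bonds form: C4-C2 joins the hydrogen-bearing carbon of the ylide to the substituted alkyne carbon, and C3-C5 joins the methylene end to the terminal alkyne carbon. What is new in the product is a five-membered ring with one nitrogen, holding a double bond between C2 and C5 and a carbon-nitrogen double bond at C4. C3 is now a ring methylene, C2 bears the side chain, and the formal charges are gone.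

On geometries from B3LYP-D3(BJ)/def2-SVP throughout: electronic energies in the gas phase, with barriers from the separated molecules. Between B3LYP/def2-SVP and B3LYP-D3(BJ)/def2-SVP this step's barrier moves by -4.9 kcal/mol: from 12.3 kcal/mol to 7.4 kcal/mol. Of its class 143 steps are computed alike: for them that move has a median of -6.3 kcal/mol, and eight of ten lie between -9.1 kcal/mol and -5.2 kcal/mol: this step lies over the upper end of that span. For a next step computed alike expect the barrier at B3LYP-D3(BJ)/def2-SVP within 2.8 kcal/mol of its barrier at B3LYP/def2-SVP plus the class's median: eight of ten or more of the counted steps lay inside. For this step the sum of 12.3 kcal/mol and the median is 6.0 kcal/mol; the barrier at B3LYP-D3(BJ)/def2-SVP is 7.4 kcal/mol, 1.4 kcal/mol away, within the allowance; without the median the distance is 4.9 kcal/mol; the allowance is the longer of the span's two sides from the median, so a step beyond the end nearer the median can still lie within the allowance. This step is one of the 143 steps counted.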